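Which bonds change between the labelled atoms in `CC[C@@:7]1(c2ccccc2OC)[CH2:8][C:9](=O)[O:3]1>>CC[C:7](c1ccccc1OC)=[O:3].O=[C:9]=[CH2:8]`, and what barrier does this step carry? As drawn, from left to right, this step is a [2+2] cycloreversion of a beta-lactone to a ketene and a carbonyl compound. The two bonds that break are C8-C7 and O3-C9. C8-C9 rises to a double bond, and C7-O3 rises to a double bond. The reactant `CC[C@@:7]1(c2ccccc2OC)[CH2:8][C:9](=O)[O:3]1` holds all four of these bonds in one ring of four atoms, which runs from O3 to C9, from C9 to C8, from C8 to C7 and from C7 back to O3. O3 is the ring oxygen, singly bonded to C7 and to C9. C9 is the carbonyl carbon of the lactone: beside its two ring bonds it carries an unlabelled oxygen by a double bond, and that double bond stays in place through the step. C8 is a methylene carbon with two hydrogens, set between C7 and C9. C7 is the substituted ring carbon and the one stereocentre of the reactant. It carries an ethyl group and a phenyl ring, and that ring has a methoxy group on the carbon next to its point of attachment. Neither substituent holds a bond that changes. Two molecules leave the step. In the ketone `CC[C:7](c1ccccc1OC)=[O:3]`, O3 is a carbonyl oxygen on C7, which is no longer a stereocentre. In the ketene `O=[C:9]=[CH2:8]`, C9 bears its unlabelled oxygen and a double bond to C8. Electronic energies in the gas phase, barriers from the reactant at its lowest located minimum; both levels on geometries from B3LYP-D3(BJ)/def2-SVP. +7.7 kcal/mol: by so much this step's barrier moves from B3LYP-D3(BJ)/def2-SVP, 48.5 kcal/mol, to ωB97M-V/def2-TZVP, 56.2 kcal/mol. The 161 steps of its class computed alike show +5.4 kcal/mol in the median for that change, eight of ten between +3.5 kcal/mol and +7.9 kcal/mol: this step lies inside that span. A next step of this class computed alike: its barrier at B3LYP-D3(BJ)/def2-SVP plus the class's median, give or take 2.5 kcal/mol, is what to expect at ωB97M-V/def2-TZVP: it held in eight of ten or more of these steps. For this step too the sum came within the allowance: 53.9 kcal/mol, 2.3 kcal/mol from its barrier at ωB97M-V/def2-TZVP.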